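`[CH:1]#[N+:7][O-:8].CC[C:9]#[C:6]C(=O)OC`

Five atoms carry the whole change in this step: C1, N7 and O8 of `[CH:1]#[N+:7][O-:8]`, and C6 and C9 of `CC[C:9]#[C:6]C(=O)OC`. They close into a ring at the saddle point. C1-C6 forms and O8-C9 forms. C6 bears the ester group and C9 the ethyl group. The product is `CCc1oncc1C(=O)OC`, in which the oxygen stands next to the carbon with the ethyl group.

How high does this saddle point lie, and how does the answer depend on what is counted as the barrier? A convention is needed at this point: unless something else is named, an energy here is an electronic energy at ωB97M-V/def2-TZVP on geometries from B3LYP-D3(BJ)/def2-SVP in the gas phase, and a barrier is counted from the separated molecules. Under that convention the saddle point shows a 13.7 kcal/mol barrier in electronic energy above the separated molecules at ωB97M-V/def2-TZVP//B3LYP-D3(BJ)/def2-SVP in the gas phase.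

The kind of energy is varied next. With vibrational ground states included, the calculation arrives at a 14.7 kcal/mol barrier in electronic energy with zero-point energy above the separated molecules at ωB97M-V/def2-TZVP//B3LYP-D3(BJ)/def2-SVP in the gas phase. The enthalpy of activation is the difference in heat content between the saddle point and its reference state, thermal terms included. For this step it comes out as a 13.9 kcal/mol barrier in enthalpy above the separated molecules at ωB97M-V/def2-TZVP//B3LYP-D3(BJ)/def2-SVP in the gas phase. What does the passage to free energy do? According to the frequencies of the optimised structures, going from electronic energy to free energy (harmonic, 1 atm) at B3LYP-D3(BJ)/def2-SVP in the gas phase raises the barrier, counted from the separated molecules, by 12.5 kcal/mol. The computed result is then a 26.2 kcal/mol barrier in free energy (harmonic, 1 atm) above the separated molecules at ωB97M-V/def2-TZVP//B3LYP-D3(BJ)/def2-SVP in the gas phase. Treating the low modes differently leaves a 26.2 kcal/mol barrier in free energy (low modes after Grimme, 1 atm) above the separated molecules at ωB97M-V/def2-TZVP//B3LYP-D3(BJ)/def2-SVP in the gas phase. The standard state remains, and its change leads to a 24.3 kcal/mol barrier in free energy (low modes after Grimme, 1 M) above the separated molecules at ωB97M-V/def2-TZVP//B3LYP-D3(BJ)/def2-SVP in the gas phase.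

What do other levels give on the same geometries? Side by side, with the saddle point and the minima on both sides kept as optimised at B3LYP-D3(BJ)/def2-SVP, the barrier in electronic energy above the separated molecules in the gas phase comes to 9.5 kcal/mol at B3LYP-D3(BJ)/def2-SVP, 14.6 kcal/mol at ωB97X-D/6-311+G(d,p), 13.3 kcal/mol at ωB97X-D/def2-SVP and 13.7 kcal/mol at ωB97M-V/def2-TZVP. Two of these can be referred to the level of the geometry itself. In the one case, set against B3LYP-D3(BJ)/def2-SVP, ωB97X-D/6-311+G(d,p)//B3LYP-D3(BJ)/def2-SVP raises the barrier, counted from the separated molecules, by 5.1 kcal/mol, both in electronic energy in the gas phase. In the other, set against B3LYP-D3(BJ)/def2-SVP, ωB97X-D/def2-SVP//B3LYP-D3(BJ)/def2-SVP raises the barrier, counted from the separated molecules, by 3.8 kcal/mol, both in electronic energy in the gas phase.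

The medium is the remaining variable, treated here by continuum models only. For toluene, going from the gas phase to a conductor-like polarizable continuum model of toluene at B3LYP-D3(BJ)/def2-SVP, in electronic energy, raises the barrier, counted from the separated molecules, by 1.7 kcal/mol. With the second model of the same solvent, going from the gas phase to the SMD (solvation model based on density) continuum model of toluene at B3LYP-D3(BJ)/def2-SVP, in electronic energy, raises the barrier, counted from the separated molecules, by 2.1 kcal/mol. For acetonitrile, going from the gas phase to a conductor-like polarizable continuum model of acetonitrile at B3LYP-D3(BJ)/def2-SVP, in electronic energy, raises the barrier, counted from the separated molecules, by 3.1 kcal/mol. In the second model of acetonitrile, going from the gas phase to the SMD (solvation model based on density) continuum model of acetonitrile at B3LYP-D3(BJ)/def2-SVP, in electronic energy, raises the barrier, counted from the separated molecules, by 3.0 kcal/mol.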